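`[CH2:7]=[S+:4][O-:3].C[C:8](C)=[CH:5]c1ncco1>>C[C:8]1(C)[CH2:7][S:4][O:3][C@@H:5]1c1ncco1`

`[CH2:7]=[S+:4][O-:3].C[C:8](C)=[CH:5]c1ccncc1>>C[C:8]1(C)[CH2:7][S:4][O:3][C@@H:5]1c1ccncc1`

The two reactions shown share their class: either one, taken from left to right as drawn, is a 1,3-dipolar cycloaddition of a sulfine (a thiocarbonyl oxide) to an alkene.

One thing differs between the two drawings: the oxazol-2-yl member has an oxazol-2-yl ring where the 4-pyridyl member has a 4-pyridyl ring. On the left-hand side of each reaction stand two molecules. One is the sulfine, with its methylene carbon C7 double-bonded to a positively charged sulfur S4, which carries a negatively charged oxygen O3. The other is a trisubstituted alkene: C8 bears two methyl groups, and C5 bears one hydrogen and the ring that varies. On the right-hand side stands one neutral molecule, a saturated five-membered ring running C8, C7, S4, O3, C5 and back to C8. Two bonds are new there: C7-C8 forms, and O3-C5 forms. The two double bonds are gone: C7-S4 drops to a single bond, and C8-C5 drops to a single bond. The changed group sits directly on C5, one of the atoms whose bonds change, on both sides of the arrow. On the left it is attached to an alkene carbon; on the right, to the ring carbon bonded to O3 and C8. The oxazol-2-yl ring is joined through its carbon between oxygen and nitrogen, the 4-pyridyl ring through its carbon opposite nitrogen.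

What is compared throughout is the electronic reaction energy in the gas phase; right-hand side less left-hand side, taken between the separate, relaxed molecules of the two sides: that is either member's reaction energy; reactants and products keep the structures optimised at B3LYP-D3(BJ)/def2-SVP, at whichever level their energy is computed; reaction energies are ranked with their signs, the more negative being the lower, and not ranked at 1.0 kcal/mol or less apart.

At M06-2X/def2-TZVP the oxazol-2-yl member shows a reaction energy of -31.5 kcal/mol, the 4-pyridyl member one of -36.2 kcal/mol; the two differ by 4.7 kcal/mol, with the 4-pyridyl member the lower.

Taken at ωB97M-V/def2-TZVP, the reaction energy is -31.0 kcal/mol in the oxazol-2-yl member's case and -35.6 kcal/mol in the 4-pyridyl member's: a difference of 4.6 kcal/mol, and the 4-pyridyl member lies lower.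

Subtracting the oxazol-2-yl member's reaction energy from the 4-pyridyl member's gives the energy of a formal exchange: the 4-pyridyl member's reaction forwards, the oxazol-2-yl member's backwards.

The oxazol-2-yl member's reaction energy shifts by +0.5 kcal/mol between M06-2X/def2-TZVP and ωB97M-V/def2-TZVP; the 4-pyridyl member's shifts by +0.6 kcal/mol; with its sign, the difference is -4.7 kcal/mol before and -4.6 kcal/mol after the change, 0.1 kcal/mol apart.

Within the class (480 counted pairs from 376 reactions), a pair's difference changes by a median of 0.3 kcal/mol, against 0.6 kcal/mol for a reaction energy alone, both as sizes; in eight pairs out of ten the change is 0.7 kcal/mol or less; a lower member can be named at M06-2X/def2-TZVP in 354 pairs: at ωB97M-V/def2-TZVP the same member is lower in 334, the other in none, and the call is too close in 20; that count includes this pair.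

If the pair is a new one of this class, no correction is applied: the difference at M06-2X/def2-TZVP is taken over at ωB97M-V/def2-TZVP, and eight times out of ten that misses by 0.7 kcal/mol or less; in 334 of the 354 ranked pairs the lower member stays the same; one reaction energy alone shifts by 0.6 kcal/mol in the median, at least double the 0.3 kcal/mol of a difference; agreement between the two settings is counted; the accuracy of either level is a separate matter.

This pair: a change of 0.1 kcal/mol in the difference, within the 0.7 kcal/mol that covers eight pairs in ten; and the 4-pyridyl member keeps the lower reaction energy from M06-2X/def2-TZVP to ωB97M-V/def2-TZVP.

How often such an estimate holds was counted on some computed cases of the class; for further cases it may hold less often.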